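Start with what sits at the reacting atoms in `O=[C:8]1[C@@H:9]2[C@@H](c3ccsc3)C[C@@H:6]([CH:4]=[CH:5]2)[O:2]1>>O=[C:8]=[O:2].c1cc([C@H]2C[CH:6]=[CH:4][CH:5]=[CH:9]2)cs1`. The step drawn here, read from left to right, is a retro-Diels-Alder loss of carbon dioxide from the bicyclic adduct of a 2-pyrone and an alkene. C8 is the lactone carbonyl carbon: it carries its exocyclic oxygen and is bonded to the ring oxygen O2 and to the bridgehead C9. The opposite bridgehead, C6, carries O2 and one hydrogen and is also joined to C4 and to a ring methylene. C9 has one hydrogen as well, and its neighbour on the saturated bridge is the ring carbon bearing the thiophene ring, which is linked in turn to that methylene. C4 and C5 are the alkene carbons, one hydrogen on each, with C5 attached to C9. The right side has two molecules: carbon dioxide, built from C8, O2 and the exocyclic oxygen, and a cyclohexadiene with the thiophene ring on one of its two saturated ring carbons, the methylene being the other. C9-C8 breaks, and C6-O2 breaks. O2-C8 rises to a double bond. C9-C5 and C4-C6 each rise to a double bond, and C5-C4 drops to a single bond, giving the diene along C9, C5, C4 and C6. One set of geometries, optimised at B3LYP-D3(BJ)/def2-SVP, serves both levels; the energies are electronic, in the gas phase; reaction energies are differences between the separate, relaxed molecules of the two sides. This step's reaction energy is -3.1 kcal/mol at B3LYP-D3(BJ)/def2-SVP and -1.7 kcal/mol at ωB97M-V/def2-TZVP: a shift of +1.4 kcal/mol. Over 384 counted steps of this class, shifts run from +0.7 kcal/mol to +2.7 kcal/mol in eight cases of ten, with a median of +1.5 kcal/mol; this step is among those counted and lies inside that span. With a further step of this class in hand, the estimate of the reaction energy at ωB97M-V/def2-TZVP is the value at B3LYP-D3(BJ)/def2-SVP plus 1.5 kcal/mol, with a margin of 1.2 kcal/mol, as far as that span reaches from the median; what the margin covers is the shift's spread among the counted steps, not the error of either level. Applied to this step, the rule turns -3.1 kcal/mol into -1.6 kcal/mol (plus 1.5 kcal/mol); the value computed at ωB97M-V/def2-TZVP is -1.7 kcal/mol; the two values lie 0.1 kcal/mol apart, inside the margin.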